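`C=C1[CH-:1][C:5](=[CH2:7])[NH+:6]1C`

N6-C5 is the bond that breaks in the opening step, and the place to find it is the drawing `C=C1[CH-]C(=C)[NH+]1C`, with labels `C=[C:4]1[CH-:1][C:5](=[CH2:7])[NH+:6]1C`. The starting molecule is a four-membered ring with formal charges on two of its members. By label the ring members are C4, C1, C5 and N6. C1 bears the formal negative charge and one hydrogen, and its ring neighbours are C4 and C5. N6 bears the formal positive charge, a methyl group and H6, and it sits in the ring between C4 and C5. C4 and C5 each bear an exocyclic methylene group; the one on C5 is C7.

Note on the bond change: in step 1 N6-C5 breaks. Nothing new is joined in this step, and a ring that gives up one of its bonds becomes an open chain. What do the neighbours of C5 look like at the saddle point? A word on terms for these notes: by bond order is meant the Wiberg bond order in the IAO basis, by charge the IAO charge, at B3LYP-D3(BJ)/def2-SVP on the data set's geometries. The calculation finds N6-C5 with a bond order of 0.55 at the saddle point of step 1, along with an N6-C5 distance of 1.84 Å. The two carbon-carbon bonds at C5 come out as C5-C1 with a bond order of 1.49 and C5-C7 with a bond order of 1.73.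

The product of the first step is `C=C=CC(=C)NC`, with labels `C=[C:4]([CH:1]=[C:5]=[CH2:7])[NH:6]C`. Reading it off: the ring is open and neither formal charge is drawn any longer. C5-C1 rises to a double bond. C5 now has two neighbours, C1 and C7, with a double bond drawn to each, which makes C1, C5 and C7 an allene unit. C4 holds its methylene group and is bonded to C1 on one side and N6 on the other. N6 is a neutral nitrogen with a methyl group and H6.

Labels run through the whole chain; which of several like atoms carries a label into the next step is our convention and no finding.

Now the second step, read from the open chain. H6 is on N6, and C7 is the terminal methylene carbon of the allene unit. C4-C1 is the single bond that ties the allene unit to the carbon bearing nitrogen, and it breaks. In full: in step 2 C7-H6 forms and N6-H6 and C4-C1 break. At the transition state the reacting atoms form a ring of six: C7, H6, N6, C4, C1 and C5. How far has each of the three bonds come in that one picture? The distances are 1.24 Å for C7-H6 and 1.53 Å for N6-H6 and 1.97 Å for C4-C1 at the saddle point of step 2. In bond orders the optimised structure has C7-H6 with a bond order of 0.59, N6-H6 with a bond order of 0.29 and C4-C1 with a bond order of 0.45. The three other bonds of the six-atom ring change their order only, and they show up as N6-C4 with a bond order of 1.59, C5-C1 with a bond order of 2.39 and C7-C5 with a bond order of 1.30.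

The product side is two molecules, `C#CC` and `C=C=NC`, with labels `[CH3:7][C:5]#[CH:1]` and `C=[C:4]=[N:6]C`. In the three-carbon fragment C7 is a methyl carbon that carries the former H6. C7-C5 drops to a single bond. C5 and C1 share a triple bond there, and C1 is the terminal carbon with one hydrogen. In the nitrogen fragment N6-C4 rises to a double bond. C4 is then the middle atom of a cumulated pair of double bonds, one to its methylene group and one to N6, and N6 has its methyl group and nothing else.

From the first structure to the last, by the labels: C7-H6 is there at the end and was not at the start; N6-C5, N6-H6 and C4-C1 were there at the start and are not at the end.

Open questions before the energies: how high does each saddle point stand, where does the open chain lie against the charged ring, and where do the two fragments lie?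

A barrier counts from the side before its step, each molecule optimised on its own; all energies are electronic energies, without zero-point or thermal corrections, at B3LYP-D3/TZVP in the gas phase. Bond orders and charges are ours, at B3LYP-D3(BJ)/def2-SVP on the RGD1 data set's geometries; the energies, at B3LYP-D3/TZVP, are the set's own; it tied each saddle point to its reaction by a trained classifier and reports no path followed from any of them at a DFT level. The data set lists step 1 in the opposite direction: there the side told here as the reactant is listed as the product, and the barrier told here is counted from the data set's own energies of the saddle point and of that side.

We have joined these steps, which the data set holds as separate entries: one entry's product is the next entry's reactant, and its energies in the two entries agree within 0.05 kcal/mol. The numbers do not say that a molecule would take this road. Step by step, in kcal/mol from the starting molecule, a minus sign for below: barrier 9.0, saddle point 9.0, product -34.6; barrier 64.9, saddle point 30.3, products -4.4.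

How a height is built, shown on one step: the product of step 1 lies 34.6 kcal/mol below the starting molecule; step 2's barrier is 64.9 kcal/mol; so its saddle point lies 30.3 kcal/mol above the starting molecule. On the top of this road: the highest point of this chain is the saddle point of step 2, 30.3 kcal/mol above the starting molecule. On the rise: the largest rise from a point of this chain to a later saddle point is 64.9 kcal/mol, from the product of step 1 to the saddle point of step 2. On the closing side: this chain ends 4.4 kcal/mol below the starting molecule. At the joint between the two steps: from the product of step 1 the way back is lower than the way on: 43.6 kcal/mol back over step 1's saddle point, 64.9 kcal/mol on over step 2's. To close the notes: step 2 has the largest barrier, 64.9 kcal/mol, which is also the largest rise to any later saddle point: judged by electronic energy, it is the slowest step of this chain.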